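The forecaster could see the two drawn structures, the list of bonds that change, and the level and medium of the question; it could see no energy, no distance and no bond order from the calculation. The reactant is `C/C(N)=N\C(=O)NN`, written with labels as `C/[C:3](N)=[N:7]\[C:5](=O)[NH:1]N`. In it the carbon C3 bears a methyl group and an amino group and is doubly bonded to N7. N7 is singly bonded to the carbonyl carbon C5, and C5 in turn carries the nitrogen N1 of a hydrazine unit. The product is `C[C@:3](N)([N:7]=[C:5]=O)[NH:1]N`. Here C3 has four single bonds: to the methyl group, to the amino group, to N7 and to N1. C5 is left with two double bonds, one to oxygen and one to N7. The bookkeeping can be read off these drawings. N1-C3 forms. N1-C5 breaks. C3-N7 drops to a single bond. C5-N7 rises to a double bond. The four atoms N1, C3, N7 and C5 make up a ring of four atoms at the transition state, and N1 moves across this ring from one carbon to the other.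

The forecaster reasoned that a migration through a ring of four atoms would be costly. It argued that the lone pair on N1 would overlap poorly with the orbital opening on C3. In the forecaster's view the amino group on C3 should make this carbon a reluctant partner for the incoming nitrogen. The forecaster thought that the conjugation of the reactant would be given up along the way and that the product would lie above the reactant in energy. From this the forecaster concluded that the saddle point should stand close to the product side. It therefore expected the forming bond to be already rather short there and expected the breaking bond to be stretched considerably beyond its value in the reactant. The barrier was expected to be high.

The geometry comes before the energies. At the product end of the path the calculation gives N1-C3 measuring 1.46 Å at the product end of the path, the distance toward which the new contact must close. At the saddle point the calculation finds N1-C3 measuring 1.90 Å at the transition state. On this distance, the forecast of 1.92 Å for N1-C3 is 0.02 Å longer than the calculated value and counts as a hit. The other contact of N1 starts from its value in the reactant, where the calculation has N1-C5 measuring 1.37 Å at the reactant end of the path. At the saddle point it gives N1-C5 measuring 1.55 Å at the transition state. On this distance, the forecast of 1.82 Å for N1-C5 is 0.27 Å longer than the calculated value.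

Distances alone leave open how much bonding each contact carries, and for that question a convention is needed: charges are IAO charges and bond orders are Wiberg bond orders in the IAO basis, at B3LYP-D3(BJ)/def2-SVP. The two bonds of N1 are described by a bond order of 0.47 for N1-C3 at the transition state and a bond order of 0.78 for N1-C5. The two ring bonds of N7 show a bond order of 1.12 for C3-N7 and a bond order of 1.40 for C5-N7. Set against the values at the two ends of the path, N1-C3 stands at 46% of its change in bond order, and N1-C5 stands at 33% of its change in bond order. For the pair, on average the two forming and breaking bonds stand at 40% of their change in bond order. On the place of the saddle point along the path, the blind forecast that the transition state would be late does not hold: this is an early transition state.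

There remains the height of the saddle point. As a convention, energies are given in electronic energy at ωB97M-V/def2-TZVP//B3LYP-D3(BJ)/def2-SVP in the gas phase, unless something else is named, and a barrier is counted from the minimum at the reactant end of the path. The product end of the path is placed by a reaction energy of 14.7 kcal/mol in electronic energy between the minima at the two ends of the path at ωB97M-V/def2-TZVP//B3LYP-D3(BJ)/def2-SVP in the gas phase. Across the three functionals applied to the same geometries, the barrier in electronic energy above the minimum at the reactant end of the path in the gas phase, always with the saddle point and the minima on both sides as optimised at B3LYP-D3(BJ)/def2-SVP, comes to 41.4 kcal/mol at B3LYP-D3(BJ)/def2-SVP, 40.7 kcal/mol at M06-2X/def2-TZVP and 38.8 kcal/mol at ωB97M-V/def2-TZVP. On the barrier, the blind forecast of 43.0 kcal/mol for the barrier in electronic energy above the minimum at the reactant end of the path at ωB97M-V/def2-TZVP//B3LYP-D3(BJ)/def2-SVP in the gas phase lies 4.2 kcal/mol over the calculated value.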